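The forecaster could see a drawing and little else. The reaction as drawn is `O[CH:8]=[O:6].C=C(C)[CH:7]([OH:9])[CH3:1]>>C=C(C)[CH:7]=[O:9].O[CH:8]([OH:6])[CH3:1]`. It knew which bonds change, the level and the medium, and it saw no number of the calculation. Partner A is `C=C(C)[CH:7]([CH3:1])[OH:9]`, which bears C1, H9, C7 and O9, and partner B is `[O:6]=[CH:8]O`, which bears O6 and C8. The reacting atoms form a ring of six atoms: O9, C7, C1, C8, O6 and H9, in that sequence. Two bonds form, C8-C1 and O6-H9, and two break, C1-C7 and H9-O9. The methyl group C1 passes from C7 to C8, and H9 passes from O9 to O6. C7-O9 rises to a double bond, and C8-O6 drops to a single bond.

The forecaster pictured a concerted six-centre transfer, an analogue of a retro-ene arrangement with a saturated carbon moving in the place of a hydrogen. The forecaster reasoned that this substitution would dominate the energetics. A hydrogen should bridge two centres at small cost, and a methyl carbon, the forecaster supposed, would have to pass through a trigonal, inverted arrangement bonded to both C7 and C8 at long, weak distances, though it was a mistake to require inversion, since a cyclic transfer of this kind is thermally allowed with retention. The forecaster concluded that such an alkyl shift would be among the most costly thermal steps one can draw. The forecaster judged the reaction to be nearly thermoneutral, since conjugation would be gained at C7 and the carbonyl of the acid would be lost. From that the forecaster inferred a central transition state. The migrating carbon should sit roughly midway between C7 and C8, and the hydrogen transfer should move the more easily. The forecaster guessed a length at the transition state for both C1-C7 and H9-O9.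

The calculation now takes over. Energies are given in electronic energy at ωB97M-V/def2-TZVP//B3LYP-D3(BJ)/def2-SVP in the gas phase, unless something else is named, and a barrier is counted from the complex of the two partners. The step as a whole carries a reaction energy in electronic energy between the minima at the two ends of the path at ωB97M-V/def2-TZVP//B3LYP-D3(BJ)/def2-SVP in the gas phase that comes to 9.9 kcal/mol. At this level and between these minima, the step is more uphill than the nearly thermoneutral reaction that the forecaster expected. On distortion, the electronic distortion energy of partner A at B3LYP-D3(BJ)/def2-SVP in the gas phase, 89.0 kcal/mol, is larger than that of partner B, 14.2 kcal/mol. Against these costs stands an electronic interaction energy of -39.6 kcal/mol between the two distorted partners at the transition state at B3LYP-D3(BJ)/def2-SVP in the gas phase. The 89.0 kcal/mol of electronic energy to distort partner A, the 14.2 kcal/mol of electronic energy to distort partner B and the electronic interaction energy of -39.6 kcal/mol between them add up to the barrier of 63.6 kcal/mol in electronic energy above the separated molecules at B3LYP-D3(BJ)/def2-SVP in the gas phase. The calculation arrives at a barrier of 80.1 kcal/mol in electronic energy above the complex of the two partners at ωB97M-V/def2-TZVP//B3LYP-D3(BJ)/def2-SVP in the gas phase. The blind forecast of 62.0 kcal/mol for the barrier in electronic energy above the complex of the two partners at ωB97M-V/def2-TZVP//B3LYP-D3(BJ)/def2-SVP in the gas phase was 18.1 kcal/mol too low.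

The geometry comes next. The bond that carries the methyl group away from C7 starts from a C1-C7 distance of 1.53 Å at the reactant end of the path and reaches a C1-C7 distance of 2.41 Å at the transition state. The forecast of 2.15 Å for C1-C7 was 0.26 Å too short. On the oxygen side, the optimised structures have an H9-O9 distance of 0.97 Å at the reactant end of the path and an H9-O9 distance of 1.15 Å at the transition state. The forecast of 1.15 Å for H9-O9 was exactly right, which counts as a hit. At the receiving end, the new carbon-carbon bond shows a C8-C1 distance of 2.24 Å, with a C8-C1 distance of 1.52 Å at the product end of the path. The new bond to H9 shows an O6-H9 distance of 1.26 Å at the transition state, with an O6-H9 distance of 0.98 Å at the product end of the path.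

How far has each bond come? By bond order is meant the Wiberg bond order in the IAO basis, by charge the IAO charge, at B3LYP-D3(BJ)/def2-SVP. The bond order of H9-O9 at the transition state, 0.48, is larger than that of C1-C7, 0.31, and the bond order of C8-C1 at the transition state, 0.39, and that of O6-H9, 0.38, are about the same. Between the molecules, partner A has given up 0.09 e of charge at the transition state, and partner B has taken up 0.09 e of charge at the transition state. Of the breaking bonds, C1-C7 stands at 69% of its change in bond order at the transition state, while H9-O9 stands at 45% of its change in bond order. Of the forming bonds, C8-C1 stands at 39% of its change in bond order, while O6-H9 stands at 43% of its change in bond order. On average the four forming and breaking bonds stand at 49% of their change in bond order. The blind forecast that the transition state would be central holds: this is a central transition state.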